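`[H]/N=[C:8](C)\[CH:5]=[CH:7]/[O:6]C`

Which bonds must be made and broken among C8, C5, C7 and O6 is read from the labelled reaction `[H]/N=[C:8](C)\[CH:5]=[CH:7]/[O:6]C>>[H]/N=[C:8](/C)[O:6]C.[CH:7]#[CH:5]`. What changes in this step is this: a carbon-oxygen bond forms, a carbon-carbon bond breaks, a carbon-oxygen bond breaks and a carbon-carbon double bond becomes a triple bond; the class of this step holds steps that start from one molecule, taken from a public data set and computed anew, that share one pattern of such changes with it. Of a structure only the changing bonds, and which of them have an atom in common, decide on membership; 10 non-hydrogen atoms is the largest member's size. The reactant `[H]/N=[C:8](C)\[CH:5]=[CH:7]/[O:6]C` is a neutral open chain that joins an imine to an enol ether. The imine carbon C8 is double-bonded to the nitrogen of an N-H group and also carries a methyl group and C5. C5 and C7 are joined by a double bond, and each bears one hydrogen. C7 also bears O6, the oxygen of a methoxy group, and as drawn C8 and O6 lie cis across that double bond. The one bond to form is C8-O6, between two atoms that are not bonded in the reactant. C8-C5 breaks, which detaches the two-carbon unit from the imine carbon, and C7-O6 breaks, which takes the methoxy group off C7. C7-C5 becomes a triple bond in the same step. At the saddle point the reacting atoms C8, C5, C7 and O6 form a ring of four atoms. One molecule gives two: the imidate ester `[H]/N=[C:8](/C)[O:6]C`, in which C8 now bears the methoxy oxygen, and ethyne, `[CH:7]#[CH:5]`, in which C5 and C7 are triply bonded. Electronic energies in the gas phase, barriers from the minimum at the reactant end of the path; both levels on geometries from B3LYP-D3(BJ)/def2-SVP. This step's barrier reads 95.2 kcal/mol at M06-2X/def2-TZVP and 94.0 kcal/mol at ωB97M-V/def2-TZVP, a move by -1.2 kcal/mol. The 87 steps of its class computed alike show -2.3 kcal/mol in the median for that change, eight of ten between -3.5 kcal/mol and -1.5 kcal/mol: this step lies over the upper end of that span. What carries over to a next step computed alike is the barrier at M06-2X/def2-TZVP plus the class's median, with an allowance of 1.2 kcal/mol, as an estimate of the barrier at ωB97M-V/def2-TZVP: the sum lay that near in eight of ten or more of the steps counted. Left as it stands, this step's 95.2 kcal/mol at M06-2X/def2-TZVP lies 1.2 kcal/mol from its barrier at ωB97M-V/def2-TZVP; the sum with the median, 92.9 kcal/mol, is 1.1 kcal/mol off, within the allowance; the allowance is the greater distance from the median to an end of the span, so a step past the end nearer the median may still lie within it. This step is one of the 87 steps counted.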